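Look at `C/[N:9]=[C:2](\C1CCC1)[O:5][c:1]1ccccc1>>C[N:9]([C:2](C1CCC1)=[O:5])[c:1]1ccccc1` and start with the bonds that have to be made and broken: C1-N9 forms and C1-O5 breaks. What is C1? It is the phenyl ring carbon that carries O5 in the reactant and N9 in the product, so it changes partner in this step, from oxygen to nitrogen. Now look at those two partners. O5 and N9 are both bonded to C2, so the phenyl group passes from one atom to another within the same molecule, and no second reactant is drawn.

What happens to the bonds at C2? As drawn, the reactant has a double bond from C2 to N9 and a single bond from C2 to O5. In the product those two are swapped: O5-C2 rises to a double bond and C2-N9 drops to a single bond. The reactant is therefore an imidate, and the product is an amide with its carbonyl group at C2.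

Count the changes: one bond forms, one breaks, and two change their order, all in the same step. Which groups stay out of it? The methyl group stays on N9 and the cyclobutyl ring stays on C2, with its four carbons drawn alike on both sides of the arrow. The phenyl ring is intact on both sides too. No hydrogen changes its place, and neither structure bears a formal charge. In the product, N9 carries three single bonds: one to the methyl group, one to the phenyl ring and one to C2. How high is the pass between these two structures?

No structure was relaxed in a solvent: each number there rests on single points at the gas-phase geometries and is set against the gas phase; energies are electronic, at B3LYP-D3(BJ)/def2-SVP, the barrier counted from the minimum at the reactant end of the path; 0.5 kcal/mol or less counts as about the same. For this step the calculation gives a barrier of 40.3 kcal/mol in the gas phase. In acetonitrile the conductor-like model lowers the barrier by 1.9 kcal/mol and SMD lowers it by 2.5 kcal/mol. In toluene the conductor-like model lowers the barrier by 1.0 kcal/mol and SMD lowers it by 1.6 kcal/mol. Of the two solvents in the conductor-like model, acetonitrile gives the lower barrier, by 0.9 kcal/mol. Charges are IAO charges. The labelled atoms as drawn are C1, the phenyl ring carbon; O5, the oxygen; C2, the carbon that bears the cyclobutyl ring; and N9, the nitrogen that bears the methyl group; at them C1-N9 forms, C1-O5 breaks, O5-C2 rises to a double bond and C2-N9 drops to a single bond. Signs aside, the labelled atoms bear about as much charge at the transition state as at the reactant end of the path. Take 100 steps computed alike whose labelled atoms bear about as much charge, signs aside, at the transition state: acetonitrile in the conductor-like model lowers the barrier in 46 of them, leaves it about the same in 36 and raises it in 18; this step is among the 46 with the lower barrier; in SMD acetonitrile lowers this step's barrier.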